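At the reactant end of the path, before any bond has started to change, stands the left side of this reaction: `c1coc(/[CH:8]=[CH:2]/[CH:1]=[CH:7]\[CH:5]=[CH2:3])n1>>c1coc([C@H:8]2[CH2:3][CH:5]=[CH:7][CH:1]=[CH:2]2)n1`.

The step drawn here, read from left to right, is a 6 pi electrocyclic ring closure.

What is the molecule on the left? It is a chain of six carbon atoms, in the order C8, C2, C1, C7, C5, C3, attached through C8 to a five-membered oxazole ring. Three carbon-carbon double bonds alternate with two single bonds along this chain. The double bonds are C2-C8, C7-C1 and C3-C5; the single bonds are C1-C2 and C5-C7. The double bond in the middle, C7-C1, is drawn cis, and C2-C8 is drawn trans.

Which atoms join? The two ends of the chain, C3 and C8. The new bond C3-C8 forms between them, and it is the one bond in the drawing that has no counterpart on the left.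

What happens to the five bonds in between? Each of them changes its drawn order. C2-C8 drops to a single bond, C7-C1 drops to a single bond, and C3-C5 drops to a single bond. C1-C2 rises to a double bond, and C5-C7 rises to a double bond. No bond between carbon atoms is lost, and every atom of the chain keeps both of the neighbours it had.

What do the reacting atoms carry? C3 is a methylene end, with two hydrogens and no other group. C8 carries one hydrogen and the oxazole ring, attached through the ring carbon that stands between the ring oxygen and the ring nitrogen. The two ends of the chain are therefore unlike: one is unsubstituted and the other bears the heterocycle. C2, C1, C7 and C5 each carry one hydrogen and no other group. None of the bonds of the oxazole ring stands among those that change.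

What stands at the other end of the path? The right side is a cyclohexadiene, a six-membered carbon ring with the atoms in the order C8, C3, C5, C7, C1, C2. Its two double bonds are C5-C7 and C1-C2, linked through the single bond C7-C1. C3 is a ring methylene group. C8 is a ring carbon with four different groups, the hydrogen, the oxazole ring, C3 and C2, and it is drawn with one defined configuration.

How far a bond has come means the share that it has made of its change in Wiberg bond order between the path's two ends; energies are electronic, at B3LYP-D3(BJ)/def2-SVP, in the gas phase, counted from the minimum at the reactant end of the path. 19.7 kcal/mol is the barrier, -17.9 kcal/mol the reaction energy. The saddle point has C3-C8 at 2.26 Å (bond order 0.40). The 174 steps of its class, computed alike, have a median of 40% for how far the forming bond has come at the saddle point, and eight of ten lie between 37% and 41%; here it is 40%: this step lies at that median. Up to a reaction energy of -22.7 kcal/mol, their median, these steps make up the more downhill half, with saddle points at a median of 41%; the other half at 39%: 2 points apart, the more downhill half the further along, but step by step the tie is weak (a correlation of -0.45 between reaction energy and progress; short of -0.50): in this class the two halves do not part clearly; this step is of the less downhill half. Three classes computed alike, in the order of their median reaction energies, each with that median and with the median of how far the bonds have come at its saddle points: 145 steps of the kind a 1,3-dipolar cycloaddition of an azide to an alkyne: -66.6 kcal/mol, 22%; this step's own class, 174 steps: -22.7 kcal/mol, 40%; 74 steps of the kind a loss of dinitrogen from a 2,5-disubstituted tetrazole to a nitrile imine: +20.4 kcal/mol, 68%. Within 3 points of the median of this step's class: there lie eight of ten or more of its steps, and so much a next step of the class has to allow for.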